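`FC(F)(F)[C@H:8]([CH:5]=[CH2:6])[C@@H:4](C(F)(F)F)[CH:3]=[CH2:1]`

I start with what sits on the reacting atoms. C8 and C4 are neighbours, and each bears a trifluoromethyl group and a hydrogen. C8 also carries a vinyl arm made of C5 and C6. C4 carries a vinyl arm made of C3 and C1. I write the step down: `FC(F)(F)[C@H:8]([CH:5]=[CH2:6])[C@@H:4](C(F)(F)F)[CH:3]=[CH2:1]>>FC(F)(F)/[CH:8]=[CH:5]\[CH2:6][CH2:1]/[CH:3]=[CH:4]\C(F)(F)F`. The step drawn here, read from left to right, is a Cope rearrangement.

Now the bonds. C6-C1 forms between the two methylene ends. C8-C4 breaks. C5-C8 rises to a double bond, and so does C4-C3. C6-C5 drops to a single bond, and so does C3-C1. The reacting atoms form a ring of six atoms, and its shape is a boat.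

What would one expect from the structures? The forecaster reasoned that two trifluoromethyl groups on neighbouring carbons would repel each other and pull density from the central bond. It reasoned that this would raise the reactant relative to the transition state. The forecaster thought the boat would carry a penalty of its own. It judged that relief at those two carbons would offset part of that penalty. The forecaster expected a barrier somewhat below the boat barrier of the unsubstituted diene.

The far end got the same treatment. The forecaster reasoned that two internal alkenes would be better than two terminal ones. It reasoned that a bond between two methylene carbons would help as well. It expected the cis alkenes bearing trifluoromethyl groups to cost a little. The forecaster concluded that the step would run clearly downhill.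

I need a common scale before I quote anything. The level is ωB97M-V/def2-TZVP//B3LYP-D3(BJ)/def2-SVP in the gas phase, the energies are given in electronic energy and a barrier is counted from the reactant at its lowest located minimum, unless something else is named.

How high is the saddle point? The calculation gives a barrier of 56.3 kcal/mol at ωB97M-V/def2-TZVP//B3LYP-D3(BJ)/def2-SVP in the gas phase, in electronic energy, above the reactant at its lowest located minimum. The blind forecast of 37.0 kcal/mol for the barrier in electronic energy above the reactant at its lowest located minimum at ωB97M-V/def2-TZVP//B3LYP-D3(BJ)/def2-SVP in the gas phase turned out 19.3 kcal/mol too low.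

Where does that count start? I commit to the other starting point as well. The same saddle point carries a barrier of 52.4 kcal/mol at ωB97M-V/def2-TZVP//B3LYP-D3(BJ)/def2-SVP in the gas phase, in electronic energy, above the minimum at the reactant end of the path.

Now I change the level and keep the geometries. The barrier in electronic energy above the reactant at its lowest located minimum in the gas phase, always with the saddle point and the minima on both sides as optimised at B3LYP-D3(BJ)/def2-SVP, comes to 45.9 kcal/mol at B3LYP-D3(BJ)/def2-SVP, 49.7 kcal/mol at PBE0-D3(BJ)/def2-TZVP, 55.6 kcal/mol at ωB97X-D/def2-TZVP and 56.3 kcal/mol at ωB97M-V/def2-TZVP. I check two shifts against the geometry's own level. Going from B3LYP-D3(BJ)/def2-SVP to PBE0-D3(BJ)/def2-TZVP//B3LYP-D3(BJ)/def2-SVP, in electronic energy in the gas phase, raises the barrier, counted from the reactant at its lowest located minimum, by 3.8 kcal/mol. Going from B3LYP-D3(BJ)/def2-SVP to ωB97X-D/def2-TZVP//B3LYP-D3(BJ)/def2-SVP, in electronic energy in the gas phase, raises the barrier, counted from the reactant at its lowest located minimum, by 9.7 kcal/mol.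

Where does the step lead? The path ends with a -3.4 kcal/mol reaction energy at ωB97M-V/def2-TZVP//B3LYP-D3(BJ)/def2-SVP in the gas phase, in electronic energy, between the minima at the two ends of the path. The same path has a -3.1 kcal/mol reaction energy at B3LYP-D3(BJ)/def2-SVP in the gas phase, in electronic energy, between the minima at the two ends of the path. The step shows a -0.6 kcal/mol reaction energy at ωB97M-V/def2-TZVP//B3LYP-D3(BJ)/def2-SVP in the gas phase, in electronic energy, between the reactant and the product, each at its lowest located minimum. The blind forecast of -13.0 kcal/mol for the reaction energy in electronic energy between the reactant and the product, each at its lowest located minimum at ωB97M-V/def2-TZVP//B3LYP-D3(BJ)/def2-SVP in the gas phase turned out 12.4 kcal/mol too low.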